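`CC(=O)c1ccc([C:2]#[N+:3][CH2-:5])cc1.[CH2:8]=[O:7]`

The bonds to make are C2-C8 and C5-O7, and the step on the board is `CC(=O)c1ccc([C:2]#[N+:3][CH2-:5])cc1.[CH2:8]=[O:7]>>CC(=O)c1ccc([C:2]2=[N:3][CH2:5][O:7][CH2:8]2)cc1`. Nothing is drawn as breaking, C2-N3 drops from a triple to a double bond, and C8-O7 drops to a single bond. Let us read the left side atom by atom. In `CC(=O)c1ccc([C:2]#[N+:3][CH2-:5])cc1`, C2 is the carbon that carries the benzene ring, and that ring has an acetyl group across from it, in the para position. C2 is joined by a triple bond to N3, which carries a formal positive charge, and N3 is bonded to C5, a methylene end with a formal negative charge. The partner is `[CH2:8]=[O:7]`, with C8 joined to O7 by a double bond. So the chain C2, N3, C5 has two ends, and each meets one end of that double bond: C2 takes C8, and C5 takes O7. On the right, `CC(=O)c1ccc(C2=NCOC2)cc1` holds a five-membered ring with one nitrogen, one oxygen and three carbons. The benzene ring and the acetyl group stand on both sides of the arrow as drawn.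

The step drawn here, read from left to right, is a 1,3-dipolar cycloaddition of a nitrile ylide to a carbonyl group.

Now the path, and two conventions for all that comes. The level is B3LYP-D3(BJ)/def2-SVP in the gas phase, the energies are given in electronic energy and a barrier is counted from the complex of the two partners, unless something else is named. Charges are IAO charges and bond orders are Wiberg bond orders in the IAO basis. Three things stay open for us: where the transition state lies, how high it stands, and how far the forming bonds have come there.

We put one finger on C2 and C8, then another on C5 and O7, at the near side of the stretch. In the calculation, 2% into the stretch of the path in which the bonds change, the electronic energy at B3LYP-D3(BJ)/def2-SVP in the gas phase stands at 0.7 kcal/mol above the complex of the two partners; C2-C8 is 2.46 Å long (bond order 0.17), C5-O7 is 2.85 Å long (0.06).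

Where does the transition state lie on this stretch? The transition state comes at 35% of the stretch of the path in which the bonds change.

How high does it stand? For the climb the calculation gives a barrier that comes to 1.9 kcal/mol above the complex of the two partners, in electronic energy at B3LYP-D3(BJ)/def2-SVP in the gas phase. Beside it stands a barrier that comes to 2.6 kcal/mol above the complex of the two partners, in electronic energy at ωB97M-V/def2-TZVP//B3LYP-D3(BJ)/def2-SVP in the gas phase.

How far have the two forming bonds come at the transition state? Early or late is judged here by the bond orders: on average the two forming bonds have come 21% of their way at the transition state (early under 40%, late over 60%), which makes it early; the place on the way, in per cent of the stretch, is a second measure.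

Along the path the bonds change in one stage.

Now back to C2-C8 and C5-O7, at the other side of the stretch. Along the computed path, 98% into the stretch of the path in which the bonds change, the electronic energy at B3LYP-D3(BJ)/def2-SVP in the gas phase stands at 45.7 kcal/mol below the complex of the two partners; C2-C8 is 1.57 Å long (bond order 0.97), C5-O7 is 1.60 Å long (0.85).

The point at 98% of that stretch is not the path's end: its energy stands 9.3 kcal/mol above the minimum at the product end of the path. The step comes with a -55.0 kcal/mol reaction energy between the minima at the two ends of the path, in electronic energy at B3LYP-D3(BJ)/def2-SVP in the gas phase. For steps of this kind the more reliable ωB97M-V/def2-TZVP puts the reaction energy about 7 kcal/mol lower than B3LYP-D3(BJ)/def2-SVP does, which would make it about -62 kcal/mol for this step.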